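Which bonds have to be made and broken in `COC(=O)[C:5](/[CH:4]=[N:7]/C[Si](C)(C)C)=[N+:3]=[N-:9]>>COC(=O)[c:5]1[cH:4][n:7](C[Si](C)(C)C)[n:9][n:3]1`, and how far does its barrier differ between two kinds of calculation?

As drawn, from left to right, this step is a ring closure of an alpha-diazoimine to a 1,2,3-triazole.

N7-N9 is the one bond that has to be made, and no bond has to be broken outright. The other changes lie in four bonds that stay in place and become aromatic: C4-C5, N7-C4, N3-C5 and N3-N9. The reactant holds an open chain of five atoms, N9, N3, C5, C4 and N7, so joining the two ends of that chain closes a ring of five. N9 is the outer nitrogen of the diazo unit and carries the formal negative charge. N3, the inner nitrogen, carries the formal positive charge and is doubly bonded to both N9 and C5. C5, the diazo carbon, bears the methyl ester group and is singly bonded to C4. C4 bears one hydrogen and is doubly bonded to N7, the imine nitrogen. N7 bears a methylene group, whose carbon is attached to the silicon of a trimethylsilyl group. C4-C5, drawn single in the reactant, gains double-bond character in the ring. N7-C4, N3-C5 and N3-N9, drawn double in the reactant, become ring bonds of the product. The product is a neutral triazole, and new in it is the five-membered ring closed by N7-N9: N7 is now bonded to C4, N9 and the methylene carbon, and the formal charges on N3 and N9 are gone.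

The geometries come from B3LYP-D3(BJ)/def2-SVP; the barriers, electronic energies in the gas phase, count from the reactant at its lowest located minimum. At B3LYP-D3(BJ)/def2-SVP this step's barrier is 6.8 kcal/mol, at B3LYP-D3(BJ)/def2-TZVP 7.8 kcal/mol: a move by +1.0 kcal/mol. Its class, 65 steps computed alike, has a median of +1.0 kcal/mol for that change, with eight of ten from +0.4 kcal/mol to +1.3 kcal/mol: this step lies inside that span. Add the class's median to a barrier at B3LYP-D3(BJ)/def2-SVP: in eight of ten or more of these steps the sum lay within 0.6 kcal/mol of the barrier at B3LYP-D3(BJ)/def2-TZVP; on a next step of the class allow for as much. For this step the sum is 7.8 kcal/mol and the barrier at B3LYP-D3(BJ)/def2-TZVP 7.8 kcal/mol: 0.0 kcal/mol apart, within the allowance; with nothing added the two barriers lie 1.0 kcal/mol apart; this step is itself among the 65 steps counted.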